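Take the reaction as drawn and look at which groups sit on the reacting atoms: `C/[N:6]=[CH:8]/[CH:7]=[C:5](/c1ccccc1Cl)[O:1][C:4](C)=O>>C[N:6](/[CH:8]=[CH:7]\[C:5](c1ccccc1Cl)=[O:1])[C:4](C)=O`. The step drawn here, read from left to right, is a 1,5-shift of an acyl group from oxygen to nitrogen. What does the reactant carry? N6 bears a methyl group and stands in a double bond to C8, which makes it an imine nitrogen. C8 and C7 each carry one hydrogen, and C7 stands in a double bond to C5. C5 holds two further groups: an ortho-chlorophenyl ring and O1. O1 bears the acetyl group through C4, so the reactant is an enol acetate at one end of the chain and an imine at the other. C4 is the carbonyl carbon of that acetyl group: it carries a methyl group and its own carbonyl oxygen, and both stay on C4 in this step. Which atoms are the two ends of the shift? They are O1 and N6, with the chain C5, C7, C8 between them. What must change? The bond O1-C4 breaks and the bond N6-C4 forms, one bond of each kind. Along the chain, the double and single bonds change places: C5-O1 rises to a double bond, C7-C5 drops to a single bond, C8-C7 rises to a double bond, and N6-C8 drops to a single bond. What is new in the product? N6 now bears three groups, the methyl group, the acetyl group and the chain carbon C8, and stands as an amide nitrogen. O1 is now the oxygen of a ketone at C5, which keeps its ortho-chlorophenyl ring. Geometries from B3LYP-D3(BJ)/def2-SVP; on them electronic energies in the gas phase, barriers from the reactant at its lowest located minimum. The barrier of this step: 10.1 kcal/mol at B3LYP/def2-SVP; 8.7 kcal/mol at B3LYP-D3(BJ)/def2-SVP; the move, -1.4 kcal/mol. The 64 steps of its class computed alike show -1.8 kcal/mol in the median for that change, eight of ten between -4.8 kcal/mol and -0.6 kcal/mol: this step lies inside that span. What to allow for on a next step of this class computed alike: 3.0 kcal/mol around the barrier at B3LYP/def2-SVP with the class's median added, as in eight of ten or more of these steps. This step's own sum, 8.3 kcal/mol, misses its barrier at B3LYP-D3(BJ)/def2-SVP by 0.4 kcal/mol: within the allowance.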